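`C[c:3]1[n:2][n:7][n:1](C2CC2)[n:8]1`

Two bonds have to be broken, C3-N2 and N1-N7, and no bond is made between atoms that stand apart in the reactant. C3-N8 and N7-N2, ring bonds of the reactant, are each drawn as triple bonds in the products. The whole change, with the reacting atoms labelled, is `C[c:3]1[n:2][n:7][n:1](C2CC2)[n:8]1>>C[C:3]#[N+:8][N-:1]C1CC1.[N:2]#[N:7]`. The reactant, `Cc1nnn(C2CC2)n1`, is a tetrazole: a five-membered ring of one carbon atom and four nitrogen atoms. Its labelled form is `C[c:3]1[n:2][n:7][n:1](C2CC2)[n:8]1`. Going round the ring, C3 is bonded to N2, N2 to N7, N7 to N1, N1 to N8, and N8 back to C3. Two ring atoms carry substituents: C3 bears a methyl group, and N1 bears a cyclopropyl group. That group is a three-membered carbon ring, joined to the tetrazole through one of its carbon atoms. N2, N7 and N8 carry no substituent. The two substituted atoms, C3 and N1, are both bonded to N8, and each is also an atom at which the ring opens. One molecule gives two. N2 and N7 leave as a single unit, the dinitrogen molecule `[N:2]#[N:7]`, which carries neither substituent. The remaining ring atoms, C3, N8 and N1, make up an open chain, the nitrile imine `CC#[N+][N-]C1CC1`, with the labelled form `C[C:3]#[N+:8][N-:1]C1CC1`. The chain runs from the methyl group on C3 through N8 to the cyclopropyl group on N1, so each group ends up at one end of the chain. N8, in the middle, bears a formal positive charge and no substituent, and N1 bears a formal negative charge. The three-membered ring stays intact as drawn, and the five-membered ring appears in neither product. A card of this reaction's class is counted over 39 reactions that we have computed ourselves, each with a path that joins its two ends; each is, as drawn, a loss of dinitrogen from a 2,5-disubstituted tetrazole to a nitrile imine; all of them have an acceptor group, an alkyl group or a substituted alkyl group as their varied group. Energies are electronic energies at ωB97M-V/def2-TZVP//B3LYP-D3(BJ)/def2-SVP in the gas phase; a barrier counts from the minimum at the reactant end of the path. The card's median barrier is 51.5 kcal/mol, and eight of ten of its barriers lie between 45.7 kcal/mol and 52.9 kcal/mol. As an estimate for a member left out, the median of the others has a mean absolute error of 2.3 kcal/mol; for 79% of the members it lies within two kcal/mol. For this reaction the estimate, the median of the other members, is 51.5 kcal/mol. Computed for this reaction itself, the barrier is 51.1 kcal/mol. That lies inside the span of the card's middle eight tenths. The estimate came out 0.4 kcal/mol too high, a miss smaller than the card's mean error of 2.3 kcal/mol. At the saddle point, for C3-N2 eight of ten of the card's reactions have 1.78 Å to 1.83 Å, the card estimates 1.81 Å, and the calculation gives 1.81 Å; for N1-N7 eight of ten of the card's reactions have 2.13 Å to 2.26 Å, the card estimates 2.16 Å, and the calculation gives 2.17 Å. The saddle point is late, judged by how far the bond changes have come.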